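`[n:10]1(c(CCC(O)=O)c[cH:6][c:3]1-[c:5]1[cH:1]cc(Br)c[c:9]1[O:8]C)-[c:4]1ccc(C(N)=O)cc1C`

The part that moves is the benzene ring carrying bromine and methoxy, attached through C5 to pyrrole carbon C3 in this molecule: `[n:10]1(c(CCC(O)=O)c[cH:6][c:3]1-[c:5]1[cH:1]cc(Br)c[c:9]1[O:8]C)-[c:4]1ccc(C(N)=O)cc1C`. No bond forms or breaks: this is a turn about the bond between two aromatic rings, by way of the flat form. Around C5-C3, C1 bears a hydrogen, C9 bears a methoxy group, C6 bears a hydrogen and N10 bears an aryl ring. On the moving ring, bromine stands opposite C5, and O8 links the methyl of the methoxy to C9. The aryl ring on N10 holds a methyl group on the ring atom next to C4 and an amide group further round, while the other pyrrole carbon bonded to N10 carries a propanoic acid chain. Both geometries and energies were taken from OrbMol v2, which is a neural network potential.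

The forecaster began with the neighbours of C3 and judged that the aryl ring on N10 sat almost perpendicular to the pyrrole, held there between its own methyl group and the propanoic acid chain. At the start, the forecaster reasoned, the methoxy-bearing ring could not lie flat against that aryl group, and the crowding at N10 outweighed the pull of conjugation, which pushed the twist somewhat beyond that of a simple aryl pyrrole lacking a nitrogen substituent. The forecaster took the flat form in question as the easier of the two planar passages, with the small C1-H1 edge toward N10 and O8 toward H6. The pyrrole splayed its substituents outward, the forecaster argued, which left the contact between O8 and H6 tolerable, perhaps faintly attractive, with the methyl of the methoxy pointing away. The main cost was placed on H1 pressing against C4 and the face of the aryl ring, which had to bend and splay a little, with regained conjugation paying back part of it. Bromine was judged too remote to count, and the amide and acid groups were allowed only minor relaxation. On these grounds the forecaster committed to a modest barrier and a large twist at the start.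

The calculation followed the ring from the start through the saddle point to the end. The potential aims to copy ωB97M-V/def2-TZVPD. Which edge of the ring passes which neighbour? At the transition state C9 faces C6 and C1 faces N10. How far does the ring turn on its way there? The twist about C5-C3 reads 0° in the transition structure, against about 55° at the start and about 55° at the end. The forecast of 55° for the twist at the start met the computed value. At the saddle point the torsion C9-C5-C3-N10 comes to 179°. What are the tightest contacts in the passage? Where C9 passes C6, the nearest approach is O8···H6 at 2.13 Å. Where C1 passes N10, H1···C4 closes to 2.21 Å at the transition state. What happens to the framework around the axis? C5-C3 reads 1.48 Å in the transition state, against 1.47 Å at the start and 1.47 Å at the end. The angle C1-C5-C3 is 121° at the start, 123° at the saddle point and 121° at the end. How much energy does the passage cost? Gas-phase electronic energy is meant, counted from the first minimum. The passage carries a 4.7 kcal/mol barrier. The path was traced from one starting conformer. The end lies at 0.6 kcal/mol against the start, which counts as level. The guess of 6.0 kcal/mol for the barrier turned out 1.3 kcal/mol too high. The ring has another way round, with its edges exchanged. The passage with C9 facing N10 was not computed.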